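Groups first, read off the drawing `CO/[CH:1]=[CH:5]/[CH2:9][B:7](OC)OC.FC[CH:4]=[O:2]>>CO[C@@H:1]([CH:5]=[CH2:9])[C@H:4](CF)[O:2][B:7](OC)OC`: C1 carries a methoxy group, C9 is a methylene joined to boron, B7 carries two methoxy groups, and C4 is the aldehyde carbon with a fluoromethyl group on it.

The step drawn here, read from left to right, is an allylboration of an aldehyde.

Left side, two molecules. One is a dimethyl boronate ester: boron B7 sits on C9 of the three-carbon chain C9, C5, C1, whose double bond lies between C1 and C5, with the methoxy group and C9 drawn trans across it. The other is fluoroacetaldehyde, with its double bond between C4 and O2. Right side, one molecule: a borate ester, with B7 bonded to three oxygens, namely O2 and the two methoxy oxygens. New on the product side: C1-C4, a carbon-carbon bond, and B7-O2. Gone: C9-B7, as boron passes from C9 to O2. C5-C9 rises to a double bond, giving a terminal vinyl group. C1-C5 drops to a single bond, and O2-C4 drops to a single bond too. In the product C1 and C4 are neighbouring stereocentres, each drawn with a defined configuration: C1 holds the methoxy group and the vinyl group, C4 holds O2 and the fluoromethyl group.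

One set of geometries, optimised at B3LYP-D3(BJ)/def2-SVP, serves both levels; all energies are electronic energies in the gas phase; a reaction energy is the difference between the separate, relaxed molecules of the two sides.

For this step the calculation gives a reaction energy of -45.4 kcal/mol at B3LYP-D3(BJ)/def2-SVP and of -39.2 kcal/mol at B3LYP-D3(BJ)/def2-TZVP, a shift of +6.2 kcal/mol.

Within the class, over 98 counted steps, the shift has a median of +6.1 kcal/mol, eight of ten from +5.1 kcal/mol to +6.9 kcal/mol; among those counted, this step lies inside that span.

As to a further step of the class, add 6.1 kcal/mol to its reaction energy at B3LYP-D3(BJ)/def2-SVP to estimate the one at B3LYP-D3(BJ)/def2-TZVP, with a margin of 1.0 kcal/mol, that span's farthest reach from its median; the margin tells how well the one level can stand in for the other in this class, not how accurate either is.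

For this step the rule yields -45.4 kcal/mol plus 6.1 kcal/mol, that is -39.3 kcal/mol; at B3LYP-D3(BJ)/def2-TZVP the calculation gives -39.2 kcal/mol, a gap of 0.1 kcal/mol, inside the margin.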